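`c1c[cH:5][c:4](C2CC2)[cH:11][c:2]1[O:9][CH2:7][CH:8]=[CH2:10]>>C1=C[CH:5]=[C:4](C2CC2)[C@@H:11]([CH2:10][CH:8]=[CH2:7])[C:2]1=[O:9]`

`COC[c:4]1[cH:5]cc[c:2]([O:9][CH2:7][CH:8]=[CH2:10])[cH:11]1>>COC[C:4]1=[CH:5]C=C[C:2](=[O:9])[C@H:11]1[CH2:10][CH:8]=[CH2:7]`

The pair shown is made of two reactions of a single class: from left to right as drawn, a Claisen-type [3,3]-sigmatropic rearrangement of an allyl vinyl or allyl aryl ether, sulfide or amine each time.

The single change between the two structures is the group on C4: the cyclopropyl member carries a cyclopropyl ring there, the methoxymethyl member a methoxymethyl group, bound through its methylene carbon. On the left-hand side of each reaction stands a benzene ring with an allyl ether on C2: O9 is bonded to C2 and to C7, C7 is bonded to C8, and C8 is joined to C10 by a double bond. C11 is the ring carbon between C2 and C4 and bears a hydrogen; C5 is the ring carbon on the other side of C4. On the right-hand side stands a six-membered carbon ring with a ketone at C2, and C11 is a saturated ring carbon carrying a hydrogen and an allyl chain attached through C10. For both members, C11-C10 forms and O9-C7 breaks. C2-O9 rises to a double bond, C7-C8 rises to a double bond, and C8-C10 drops to a single bond. In the ring, C11-C2 and C4-C11 drop to single bonds and C5-C4 rises to a double bond. The changed group sits on C4 on both sides: on an atom whose bonds change, and next to C11, the atom that gains the new bond.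

Structures are not part of the comparison: reactants and products are the gas-phase ones in both media; only the medium changes; the reaction energies stay electronic and at B3LYP-D3(BJ)/def2-SVP; a reaction energy is, for both members, the difference between the reactant and the product, each at its lowest located minimum, left-hand side subtracted from right-hand side; reaction energies are ranked with their signs, the more negative being the lower, and not ranked at 1.0 kcal/mol or less apart.

In the gas phase the cyclopropyl member shows a reaction energy of 10.4 kcal/mol, the methoxymethyl member one of 8.6 kcal/mol; the methoxymethyl member's reaction energy is the lower of the two, by 1.8 kcal/mol.

The cyclopropyl member has a reaction energy of 8.5 kcal/mol in a conductor-like polarizable continuum model of acetonitrile, the methoxymethyl member one of 6.7 kcal/mol; the methoxymethyl member's reaction energy is the lower of the two, by 1.8 kcal/mol.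

The difference, the methoxymethyl member's reaction energy less the cyclopropyl member's, is what a formal exchange would cost or give: the methoxymethyl member's reaction forwards together with the cyclopropyl member's backwards.

Putting the conductor-like model of acetonitrile in place of the gas phase shifts the cyclopropyl member's reaction energy by -1.9 kcal/mol and the methoxymethyl member's by -1.9 kcal/mol; the difference is -1.8 kcal/mol both times: unchanged to the tenth.

Within the class (1,477 counted pairs from 1,515 reactions), by size, reaction energies shift by 1.1 kcal/mol in the median and differences change by 0.5 kcal/mol; eight in ten differences change by no more than 1.1 kcal/mol; for the 1,083 pairs that can be ranked in the gas phase, the ranking in the conductor-like model of acetonitrile is the same in 952, reversed in none and too close to call in 131; that count includes this pair.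

If a further pair from the class is to be judged, take the difference as it stands in the gas phase and use that value in the conductor-like model of acetonitrile: eight pairs out of ten stay within 1.1 kcal/mol; the lower member stays the lower in 952 of 1,083 pairs that can be ranked; single reaction energies are shifted at least twice as much, 1.1 kcal/mol against 0.5 kcal/mol in the median; whether the continuum model is right in itself, these counts do not say.

In this pair the difference is the same to the tenth at both settings, within the rule's 1.1 kcal/mol; the ranking is the same both times: the methoxymethyl member lies lower in the gas phase and in the conductor-like model of acetonitrile.

How often such an estimate holds was counted on some computed cases of the class; for further cases it may hold less often.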